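`O=[S:2]1(=O)[CH2:5][CH:10]=[CH:1][C:6](c2ccc(C(F)(F)F)cc2)=[CH:8][CH2:4]1`

C5-S2 and C4-S2 are the two bonds that have to break in `O=[S:2]1(=O)[CH2:5][CH:10]=[CH:1][C:6](c2ccc(C(F)(F)F)cc2)=[CH:8][CH2:4]1>>O=[S:2]=O.FC(F)(F)c1ccc(/[C:6](=[CH:1]/[CH:10]=[CH2:5])[CH:8]=[CH2:4])cc1`, and nothing has to form between atoms that are not already bonded. As drawn, from left to right, this step is a cheletropic loss of sulfur dioxide from a 2,7-dihydrothiepine 1,1-dioxide to a hexa-1,3,5-triene whose middle double bond is cis along the chain. What are you looking at in the reactant? Count round the ring and you meet seven atoms: S2, C5, C10, C1, C6, C8 and C4. S2 carries two oxygens, each drawn with a double bond, and its two ring neighbours are C5 and C4. Each of those carbons is a methylene group. Between them you find two double bonds, C10-C1 and C6-C8, joined through the single bond C1-C6. Where is the substituent? It stands on C6: a phenyl ring with a trifluoromethyl group para to the point of attachment. And what leaves? S2 departs with both its oxygens as sulfur dioxide. What is new in the open chain that stays behind? C5-C10 rises to a double bond, C1-C6 rises to a double bond, and C8-C4 rises to a double bond. C10-C1 drops to a single bond, and C6-C8 drops to a single bond. C5 and C4 now stand as the two terminal methylene ends of the triene, and each has lost its bond to sulfur. Both barriers are electronic energies in the gas phase, counted from the reactant at its lowest located minimum, on geometries from B3LYP-D3(BJ)/def2-SVP. This step's barrier is 36.8 kcal/mol at M06-2X/def2-TZVP and 39.7 kcal/mol at ωB97M-V/def2-TZVP: it moves by +2.9 kcal/mol. In its class the 137 steps computed alike have a median move of +2.7 kcal/mol; the middle eight tenths reach from +2.5 kcal/mol to +3.0 kcal/mol: this step lies inside that span. A next step of this class computed alike: its barrier at M06-2X/def2-TZVP plus the class's median, give or take 0.3 kcal/mol, is what to expect at ωB97M-V/def2-TZVP: it held in eight of ten or more of these steps. For this step the sum of 36.8 kcal/mol and the median is 39.5 kcal/mol; the barrier at ωB97M-V/def2-TZVP is 39.7 kcal/mol, 0.2 kcal/mol away, within the allowance; without the median the distance is 2.9 kcal/mol. This step belongs to the 137 steps counted.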